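Start with what stands at the reacting atoms, in the reaction as drawn: `[CH3:6][OH:9].C/[N:5]=[CH:3]/c1cccc(C#N)c1>>[CH2:6]=[O:9].C[NH:5][CH2:3]c1cccc(C#N)c1`. The step drawn here, read from left to right, is an uncatalysed transfer of two hydrogens from an alcohol to an imine.

The alcohol, `[CH3:6][OH:9]`, is methanol. Its carbon C6 bears three hydrogens, one of them named H6, and is bonded to O9. Besides C6, O9 bears H9 alone. The imine, `C/[N:5]=[CH:3]/c1cccc(C#N)c1`, has a double bond between C3 and N5. N5 bears a methyl group. C3 bears one hydrogen and a benzene ring, and that ring carries a cyano group meta to the ring carbon bonded to C3. As drawn, the methyl group, the ring and the cyano group take part in none of the bond changes.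

Now the changes, all in this one step. The H6-C6 bond breaks and the new H6-C3 bond forms: H6 passes from carbon to carbon. The O9-H9 bond breaks and the new H9-N5 bond forms: H9 passes from oxygen to nitrogen. C6-O9 rises to a double bond, and C3-N5 drops to a single bond. What comes out is formaldehyde, `[CH2:6]=[O:9]`, with two unnamed hydrogens on C6 and none on O9, and the amine `C[NH:5][CH2:3]c1cccc(C#N)c1`. In the amine, C3 is a methylene carbon bearing the former H6, its original hydrogen and the ring, and N5 bears the former H9 and the methyl group.

Gas phase, electronic energies, barriers from the separated molecules; the geometries come from B3LYP-D3(BJ)/def2-SVP. This step's barrier reads 32.1 kcal/mol at M06-2X/def2-TZVP and 31.8 kcal/mol at ωB97M-V/def2-TZVP, a move by -0.3 kcal/mol. The class's own record, 62 steps computed alike: a median move of -0.2 kcal/mol, eight of ten from -0.7 kcal/mol to +0.1 kcal/mol: this step lies inside that span. The class's median move, -0.2 kcal/mol, is small: what counts on a next step of this class computed alike is the allowance: the barrier at M06-2X/def2-TZVP with the median added came within 0.5 kcal/mol of the barrier at ωB97M-V/def2-TZVP in eight of ten or more of these steps. On this step itself 32.1 kcal/mol with the median added gives 31.9 kcal/mol, 0.1 kcal/mol from the 31.8 kcal/mol at ωB97M-V/def2-TZVP: within that allowance; taken as it is, the barrier at M06-2X/def2-TZVP misses that at ωB97M-V/def2-TZVP by 0.3 kcal/mol; this step is one of the 62 steps counted.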